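`O[CH:3]=[CH2:1].C=[C:2]=[N:7][CH2:6]C`

Two bonds have to be made in this reaction and one has to go: C1-H6 forms, C3-C2 forms, and C6-H6 breaks. The partners are `O[CH:3]=[CH2:1]`, an alkene that carries a hydroxyl group on C3 and ends in the methylene carbon C1, and `C=[C:2]=[N:7][CH2:6]C`, in which C2 is doubly bonded both to a terminal methylene group and to N7, while N7 in turn bears the ethyl group whose inner carbon C6 holds H6. The product is `C=[C:2](/[N:7]=[CH:6]/C)[CH:3](O)[CH3:1]`.

Reading the two sides against each other shows what accompanies these three events. C3-C1 drops to a single bond, C2-N7 drops to a single bond, and C6-N7 rises to a double bond. The terminal methylene group on C2 is drawn unchanged on both sides. The atoms C1, C3, C2, N7, C6 and H6 can be traced as a closed loop through the bonds that change, and in the optimised saddle point the reacting atoms form a ring of six.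

The drawn structures leave several things open. How high does the energy stand along the way from the complex to the saddle point? Where on the path does the transition state lie? How far have the two forming bonds and the breaking bond each come at that point? Does the hydrogen travel in a separate stage from the joining of the carbon atoms?

Two conventions are needed to follow the path. As to the energies, barriers are counted from the complex of the two partners; unless something else is named they are given in electronic energy, in the gas phase, at B3LYP-D3(BJ)/def2-SVP. As to the bonds, by bond order is meant the Wiberg bond order in the IAO basis, by charge the IAO charge.

The place to begin is the reactant end, where the matters of interest are the distance of H6 from its future partner C1, the gap between C3 and C2, and the state of the bond that still holds H6 to C6. In the calculation, 3% into the stretch of the path in which the bonds change, the electronic energy at B3LYP-D3(BJ)/def2-SVP in the gas phase stands at 14.8 kcal/mol above the complex of the two partners; C1-H6 is 1.93 Å long (bond order 0.06), C3-C2 is 2.57 Å long (0.04), C6-H6 is 1.10 Å long (0.87).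

From here the same three contacts are to be watched: the two separations that must close, and the bond from C6 to H6 that must open. The next point to be examined is the top of the profile. There, 53% into that stretch the energy stands at 34.4 kcal/mol; C1-H6 is 1.43 Å long (bond order 0.40), C3-C2 is 2.10 Å long (0.40), C6-H6 is 1.31 Å long (0.52). On the location of the saddle point, the transition state lies at 53% of the stretch of the path in which the bonds change, and judged by how far the bond changes have come, the transition state is central.

The question of relative progress among the three bonds has a definite computed reply: at the transition state, C1-H6, C3-C2 and C6-H6 are about equally far along. On the matter of separate stages, the path runs in one stage.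

What remains is the height of the climb. The geometry level yields a barrier of 34.4 kcal/mol in electronic energy above the complex of the two partners at B3LYP-D3(BJ)/def2-SVP in the gas phase. A single-point evaluation on the same geometries returns a barrier of 39.9 kcal/mol in electronic energy above the complex of the two partners at ωB97M-V/def2-TZVP//B3LYP-D3(BJ)/def2-SVP in the gas phase.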